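The step is drawn as `[Rh+2:3]<-1<-2<-3<-4(<-[cH]5[cH]4[cH]3[cH-]1[cH]25)(<-[n:6]1c(-c2[cH:4]cc(OC)cc2)cc(-c2ccc(O)cc2)nc1N1CCCC1)[O:2]C(=[O:5])C(C)(C)C>>[Rh+2:3]<-1<-2<-3<-4<-5(<-[O:2]=C(C(C)(C)C)[OH:5])(<-[cH-]6[cH]1[cH]2[cH]4[cH]63)[c:4]1c(ccc(OC)c1)-c1cc(nc(N2CCCC2)[n:6]15)-c1ccc(cc1)O`. At the far end of the ligand stands a hydroxyphenyl ring, attached to a pyrimidine ring whose carbon between the ring nitrogens carries a pyrrolidine. On the carbon next to N6 sits a methoxyphenyl ring, and its ortho carbon C4 bears H4, while N6 itself holds Rh3. At the start Rh3 bears cyclopentadienyl and pivalate. At the start C4 touches Rh3, though no bond is drawn. The change drawn is a metalation of an aromatic carbon by rhodium, with the proton passed to a bound carboxylate. As drawn, Rh3-C4 and H4-O5 form, and C4-H4 breaks. OrbMol v2 (a neural network potential) provided both geometries and energies. The whole is a cation with one charge, taken without a counterion. The start is the form with one carboxylate arm free, and the cost of getting there from the chelate is not counted.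

The forecaster, given a note on the starting form, the drawing and the kind of step, and no number, took the metal for a strongly electrophilic cationic half-sandwich centre whose contact with C4 had already done much of the reorganisation. It pictured a concerted, ambiphilic deprotonation in which O5 reached H4, with metal-carbon bonding well advanced at the saddle. The pivalate looked like a good base, its alkyl group enriching O5, while the bare cyclopentadienyl ring left room and kept the metal electron-poor, and both were taken to ease the climb. The pyrrolidine beside N6 was judged to strengthen that nitrogen as a donor, at a little cost from crowding the metal and resisting the geometry of the new metallacycle, while the methoxy group, meta to C4, and the distant phenol were held to count for little. With the arene contact already present in the starting minimum, the forecaster looked for a modest barrier. Trading a rhodium-oxygen bond and a carbon-hydrogen bond for a strong rhodium-aryl bond and an acid held through O2, the step seemed nearly thermoneutral and slightly downhill, with a saddle fairly central in proton transfer.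

OrbMol v2 was fitted to ωB97M-V/def2-TZVPD; a small network trained at that level on like steps corrected its electronic energies. Electronic energies hold no zero-point energy, and a hydrogen moves in this step. Counting starts at the starting minimum, in gas-phase electronic energy. The profile holds a climb of 5.7 kcal/mol to the saddle point and 24.6 kcal/mol for the reverse step. The barrier comes from a single starting conformer. On the barrier the forecaster offered 12.0 kcal/mol, which is 6.3 kcal/mol too high. Counted from the start, the final form is 18.9 kcal/mol lower. On the end minus the start the forecaster gave -2.0 kcal/mol, which is 16.9 kcal/mol too high.

Rh3-C4 reads 2.20 Å at the top of the barrier, against 2.50 Å in the starting form and 2.01 Å in the final form. The guess for Rh3-C4 in the transition structure, 2.21 Å, turned out 0.01 Å too long. C4-H4 is 1.09 Å in the starting form and 1.27 Å at the top of the barrier. For C4-H4 at the saddle the guess stood at 1.35 Å, 0.08 Å too long. At the top of the barrier H4-O5 is 1.39 Å, in the final form 0.98 Å. The angle C4-H4-O5 is 167° at the top of the barrier. On the carboxylate side, Rh3-O2 comes to 2.07 Å at the top of the barrier, against 2.03 Å in the starting form and 2.14 Å in the final form. At the top of the barrier the angle O2-Rh3-C4 comes to 95°. The new ring closes through N6: the angle N6-Rh3-C4 is 77° at the top of the barrier and 79° in the final form.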